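`C/[C:4](c1ccc(C#N)cc1)=[S+:1]\[O-:7].C[C:6]#[C:2]Br>>C[C@:4]1(c2ccc(C#N)cc2)[S:1][O:7][C:2](Br)=[C:6]1C`

`C/[C:4](c1c(F)c(F)c(F)c(F)c1F)=[S+:1]\[O-:7].C[C:6]#[C:2]Br>>C[C@@:4]1(c2c(F)c(F)c(F)c(F)c2F)[S:1][O:7][C:2](Br)=[C:6]1C`

As drawn, from left to right, either reaction is a 1,3-dipolar cycloaddition of a sulfine (a thiocarbonyl oxide) to an alkyne.

The single change between the two structures is the aryl group on C4: the 4-cyanophenyl member carries a benzene ring with a cyano group para to C4, and the pentafluorophenyl member carries a benzene ring with fluorine on all five of its other carbons. This group sits directly on a reacting atom, C4, which gains a bond in the reaction. Everything else in the drawing is common to both members. In the sulfine, C4 is doubly bonded to S1 and also bears a methyl group; S1 has a formal positive charge and carries O7, which has a formal negative charge. The alkyne partner is one molecule for both members, with a triple bond between C6 and C2, a methyl group on C6 and bromine on C2. Two bonds form, C4-C6 and O7-C2. C4-S1 drops to a single bond. C6-C2 is a double bond in the product. No bond breaks as drawn. Each product is a neutral ring of five atoms, running C4, S1, O7, C2, C6. In it, C4 is a saturated carbon bearing the methyl group and the aryl group, C2 bears bromine, and C6 keeps its methyl group.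

A gap is called only where it is larger than 1.0 kcal/mol; the geometries come from B3LYP-D3(BJ)/def2-SVP for both levels; the zero of both barriers is the separated molecules; the numbers compared are electronic energies in the gas phase.

For the 4-cyanophenyl member the barrier at M06-2X/def2-TZVP is 25.1 kcal/mol, for the pentafluorophenyl member it is 27.1 kcal/mol: the 4-cyanophenyl member has the lower barrier, by 2.0 kcal/mol.

At ωB97M-V/def2-TZVP the barrier is 23.7 kcal/mol for the 4-cyanophenyl member and 25.9 kcal/mol for the pentafluorophenyl member; the gap is 2.2 kcal/mol, and the lower barrier is the 4-cyanophenyl member's.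

Set against M06-2X/def2-TZVP, ωB97M-V/def2-TZVP moves the 4-cyanophenyl member's barrier by -1.4 kcal/mol and the pentafluorophenyl member's by -1.2 kcal/mol; taken as the pentafluorophenyl member's barrier less the 4-cyanophenyl member's, the gap is +2.0 kcal/mol at M06-2X/def2-TZVP and +2.2 kcal/mol at ωB97M-V/def2-TZVP, a move of 0.2 kcal/mol.

With 585 pairs of 474 reactions of this class counted, the median size of a barrier's move is 0.6 kcal/mol, that of a gap's move 0.2 kcal/mol; 0.5 kcal/mol or less is the move of eight gaps in ten; of the 272 pairs whose gap is called at M06-2X/def2-TZVP, the order at ωB97M-V/def2-TZVP is the same in 263, the reverse in none and too close to call in 9; this pair is one of those counted.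

Turning to a further pair of the class, the gap at M06-2X/def2-TZVP carries over to ωB97M-V/def2-TZVP as it is, within 0.5 kcal/mol in eight cases of ten; against a gap's 0.2 kcal/mol, a barrier's own median move is 0.6 kcal/mol: twice as much or more; these numbers leave aside how near either level comes to the truth.

The gap of this pair moves by 0.2 kcal/mol, which lies within the 0.5 kcal/mol that covers eight cases of ten; the pair's order holds: the 4-cyanophenyl member has the lower barrier at M06-2X/def2-TZVP and at ωB97M-V/def2-TZVP.

How often such an estimate holds was counted on some computed cases of the class; for further cases it may hold less often.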